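`C[C@:5]1(c2ccccc2Cl)[CH2:2][C:7](=O)[O:6]1`

I start with what sits around the ring. C5 carries a methyl group and a chlorophenyl ring, with the chlorine on the ring carbon next to the point of attachment. C5 is also bonded to the ring oxygen O6 and to the methylene carbon C2. C2 is bonded in turn to C7, the carbonyl carbon, and C7 closes back to O6. The lactone ring has four atoms. C2 bears its two hydrogens and its two ring neighbours, while C5 bears no hydrogen at all.

Here is the step as drawn: `C[C@:5]1(c2ccccc2Cl)[CH2:2][C:7](=O)[O:6]1>>C[C:5](c1ccccc1Cl)=[CH2:2].O=[C:7]=[O:6]`.

As drawn, from left to right, this step is a loss of carbon dioxide from a beta-lactone ([2+2] cycloreversion to an alkene).

Reading across the arrow, C2-C7 breaks and C5-O6 breaks. Those are the two bonds lost from the ring. C2-C5 rises to a double bond, and O6-C7 rises to a double bond in the carbon dioxide. The methyl group and the chlorophenyl ring stay on C5 on both sides of the arrow. Which of the two ring bonds gives way ahead of the other, and how high is the climb?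

Seen from the structures, positive charge building on C5 should spread into the aryl ring and draw help from the methyl group. The negative charge would sit on O6, in the carboxylate-like fragment. The forecaster argued that C2-C7 would have no such help, since it links a plain methylene to the carbonyl carbon. It expected C2-C7 to give way once C5-O6 was largely gone. A single transition state with no intermediate was expected, with the carbon-oxygen ring bond ahead of the carbon-carbon ring bond. The forecaster reasoned that the barrier would come from having to break two sigma bonds. It judged that the aryl ring would still help on balance despite the ortho chlorine. Because charge separation would develop progressively, the transition state should lie roughly midway.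

With that in mind I turn to the path. What follows is electronic energy at B3LYP-D3(BJ)/def2-SVP in the gas phase wherever nothing else is named, with each barrier counted from the minimum at the reactant end of the path. For the bonds, the bond orders are of Wiberg's kind, in the IAO basis.

The pair to watch from the start is C2-C7 and C5-O6, the two ring bonds that have to go. 3% into the stretch of the path in which the bonds change, the electronic energy at B3LYP-D3(BJ)/def2-SVP in the gas phase stands at 10.1 kcal/mol above the minimum at the reactant end of the path; C2-C7 is 1.51 Å long (bond order 0.94), C5-O6 is 1.70 Å long (0.78).

Next comes the top of the climb. Where does it lie? The transition state comes at 54% of the stretch of the path in which the bonds change. Look at the same two ring bonds at that point. 54% into the stretch of the path in which the bonds change, the electronic energy at B3LYP-D3(BJ)/def2-SVP in the gas phase stands at 35.5 kcal/mol above the minimum at the reactant end of the path; C2-C7 is 1.74 Å long (bond order 0.61), C5-O6 is 2.23 Å long (0.16).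

How high is that top, counted from the lactone? On this path the calculation finds a barrier in electronic energy above the minimum at the reactant end of the path at B3LYP-D3(BJ)/def2-SVP in the gas phase that comes to 35.5 kcal/mol. Beside it stands a barrier in electronic energy above the minimum at the reactant end of the path at ωB97M-V/def2-TZVP//B3LYP-D3(BJ)/def2-SVP in the gas phase that comes to 40.9 kcal/mol.

The blind forecast of 33.0 kcal/mol for the barrier in electronic energy above the minimum at the reactant end of the path at B3LYP-D3(BJ)/def2-SVP in the gas phase lies 2.5 kcal/mol under the calculated value.

On where the top sits among the bond changes, the blind forecast that the transition state would be central holds: judged by how far the bond changes have come, the transition state is central.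

Do the two ring bonds change together or one after the other? At the transition state, C2-C7 is less advanced than C5-O6. Each bond has its own midpoint on the path to compare. C5-O6 is half changed at 38% of the stretch of the path in which the bonds change, and C2-C7 is half changed at 62% of that stretch.

The blind forecast that C5-O6 would change before C2-C7 along the path holds: along the path C5-O6 changes before C2-C7.

As for the course of the path as a whole, the forecast that the path would run in one stage holds: the path runs in one stage.

Past the top, the same two ring bonds deserve one more look. 97% into the stretch of the path in which the bonds change, the electronic energy at B3LYP-D3(BJ)/def2-SVP in the gas phase stands at 12.0 kcal/mol above the minimum at the reactant end of the path; C2-C7 is 2.24 Å long (bond order 0.10), C5-O6 is 2.47 Å long (0.01).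

At 97% of that stretch the path is not yet at its end: the energy there lies 21.5 kcal/mol above the minimum at the product end of the path.

For the whole step the calculation gives a reaction energy of -9.5 kcal/mol in electronic energy between the minima at the two ends of the path at B3LYP-D3(BJ)/def2-SVP in the gas phase.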